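Here is what the forecaster saw: `N=[C:6]=[CH2:4].C[N:7](N)[C:2]#N>>[H]/N=[C:6](/[CH2:4][C:2]#N)[N:7](C)N`. The forecaster thought that N7 would be a reasonably good nucleophile even with a cyano group on it. Before I follow that thought, I fix the names. Partner A is `C[N:7](N)[C:2]#N`, which bears C2 and N7, and partner B is `[CH2:4]=[C:6]=N`, which bears C4 and C6. In partner A, N7 carries a methyl group, an amino group and the cyano group, whose carbon is C2. In partner B, C6 is the middle carbon of the chain, joined to C4 at the methylene end and to the imine nitrogen on the other side. In the product, C6 carries N7 and the imine nitrogen, and C4 carries the cyano group. So the cyano group has left N7 and now stands on C4. I count the changes from the drawing. C4-C2 forms. N7-C6 forms. N7-C2 breaks. C4-C6 drops to a single bond.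

Now the route the forecaster took. It reasoned that N7 would attack C6. It expected C4 to take up the electron density pushed along the chain and to attack C2 as N7-C2 was released. The forecaster pictured a four-center arrangement of C2, N7, C6 and C4. The forecaster argued that the cyano carbon would be attacked at a poor angle for its linear geometry. It expected that angle to push the barrier up. The forecaster judged that the methyl and amino groups would raise the nucleophilicity of N7. It expected an electrophilic C6 to hold the barrier below that of a bare cyano shift. From these two pulls the forecaster guessed a figure for the barrier. It reasoned that the addition at C6 would lead the event and that the cyano transfer would lag. It expected N7-C2 to be stretched and C4-C2 to be still long at the transition state. From all this it concluded that the transition state would be central.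

Four things now wait for numbers: the barrier, C4-C2, N7-C2 and the look of the transition state. I take the geometry now and keep the energy for the end.

Take C4-C2. The optimised structure has C4-C2 at 1.64 Å at the transition state. The forecast of 2.15 Å for C4-C2 is 0.51 Å longer than the calculated value. For scale, I set beside it C4-C2 at 1.46 Å at the product end of the path.

Next, the bond that breaks. The path opens with N7-C2 at 1.34 Å at the reactant end of the path and reaches N7-C2 at 1.52 Å at the transition state. The forecast of 1.80 Å for N7-C2 is 0.28 Å longer than the calculated value.

That leaves the second new bond. The saddle point has N7-C6 at 2.12 Å, and I set N7-C6 at 1.39 Å at the product end of the path beside it. N7-C2 at the transition state, 1.52 Å, is shorter than N7-C6, 2.12 Å.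

Now I ask how far each bond has come. Charges are IAO charges and bond orders are Wiberg bond orders in the IAO basis, at B3LYP-D3(BJ)/def2-SVP. In the optimised structure I find a C4-C2 bond order of 0.75 at the transition state, an N7-C6 bond order of 0.33 and an N7-C2 bond order of 0.81. The fourth bond on my list comes with a C4-C6 bond order of 1.16. C4-C2 stands at 71% of its change in bond order, and N7-C6 stands at 30% of its change in bond order. N7-C2 stands at 32% of its change in bond order. The blind forecast that the addition at C6 would lead the cyano transfer does not hold: C4-C2 is ahead of N7-C6. The three forming and breaking bonds have made 44% of their change in bond order on average, with a synchronicity of 0.70 at the transition state. The blind forecast that the transition state would be central holds: the saddle point is central.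

How does the path get there? The path runs in one stage. On the sequence, along the path N7-C6 lags behind C4-C2, and along the path N7-C6 and N7-C2 change together.

Charge travels between the molecules as well. Partner A has taken up 0.30 e of charge at the transition state, and partner B has given up 0.30 e of charge at the transition state. I look at the cyano carbon on its own. The path opens with a charge of 0.21 e on C2 at the reactant end of the path, and the saddle point has a charge of 0.14 e on C2 at the transition state.

What remains is the height of the climb. What follows is electronic energy at ωB97M-V/def2-TZVP on geometries from B3LYP-D3(BJ)/def2-SVP in the gas phase wherever nothing else is named, with each barrier counted from the separated molecules. I price the distortion of each partner. An electronic distortion energy of partner A of 38.4 kcal/mol at B3LYP-D3(BJ)/def2-SVP in the gas phase is the bill for one side. The other side comes with an electronic distortion energy of partner B of 20.3 kcal/mol at B3LYP-D3(BJ)/def2-SVP in the gas phase. The two distorted partners then meet with an electronic interaction energy of -17.3 kcal/mol between the two distorted partners at the transition state at B3LYP-D3(BJ)/def2-SVP in the gas phase. The 38.4 kcal/mol of electronic energy to distort partner A, the 20.3 kcal/mol of electronic energy to distort partner B and the electronic interaction energy of -17.3 kcal/mol between them add up to the barrier of 41.4 kcal/mol in electronic energy above the separated molecules at B3LYP-D3(BJ)/def2-SVP in the gas phase.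

One more energy closes my list. The calculation arrives at a 46.0 kcal/mol barrier in electronic energy above the separated molecules at ωB97M-V/def2-TZVP//B3LYP-D3(BJ)/def2-SVP in the gas phase. The blind forecast of 32.0 kcal/mol for the barrier in electronic energy above the separated molecules at ωB97M-V/def2-TZVP//B3LYP-D3(BJ)/def2-SVP in the gas phase lies 14.0 kcal/mol under the calculated value.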